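`O=[C:7]1[CH2:6][C:2](c2ccc(F)cc2)=[CH:9][CH2:4][O:1]1>>O=[C:7]=[O:1].Fc1ccc([C:2](=[CH2:6])[CH:9]=[CH2:4])cc1`

`O=[C:7]1[CH2:6][CH:2]=[CH:9][CH2:4][O:1]1>>O=[C:7]=[O:1].[CH2:6]=[CH:2][CH:9]=[CH2:4]`

The two reactions drawn here belong to one class: read from left to right, each is a retro-hetero-Diels-Alder loss of carbon dioxide from a 3,6-dihydro-2-pyranone to a diene.

The single change between the two structures stands on C2: the 4-fluorophenyl member carries a 4-fluorophenyl ring there, and the hydrogen member carries a hydrogen atom. Each reactant has a six-membered ring, which runs from the ring oxygen O1 through the carbonyl carbon C7, the methylene carbon C6, the alkene carbons C2 and C9 and the methylene carbon C4 back to O1. In both reactions, two ring bonds break in the same step, C6-C7 and C4-O1, and no bond forms between atoms that were apart. As drawn, C2-C9 drops to a single bond, C6-C2 and C9-C4 each rise to a double bond, and O1-C7 rises to a double bond. The changed group sits on neither end of a breaking bond: C2 is bonded directly to C6, an end of C6-C7, and lies two bonds from C4, an end of C4-O1. Each reaction gives carbon dioxide, made up of C7, O1 and the carbonyl oxygen, and a diene with the four-carbon chain C6, C2, C9, C4. In the 4-fluorophenyl member, this diene carries the 4-fluorophenyl ring on C2; in the hydrogen member, it carries the hydrogen atom there.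

The numbers compared are electronic energies in the gas phase; no lower barrier is named where the two lie within 1.0 kcal/mol; the zero of both barriers is the reactant at its lowest located minimum; the energies at both levels rest on the geometries optimised at B3LYP-D3(BJ)/def2-SVP. At B3LYP/def2-SVP the barrier is 39.3 kcal/mol for the 4-fluorophenyl member and 41.1 kcal/mol for the hydrogen member; the gap is 1.8 kcal/mol, and the lower barrier is the 4-fluorophenyl member's. At B3LYP-D3(BJ)/def2-SVP, the 4-fluorophenyl member has a barrier of 38.4 kcal/mol and the hydrogen member one of 40.3 kcal/mol; between the two lies a gap of 1.9 kcal/mol, the 4-fluorophenyl member being the lower. The 4-fluorophenyl member's barrier moves by -0.9 kcal/mol from B3LYP/def2-SVP to B3LYP-D3(BJ)/def2-SVP, the hydrogen member's by -0.8 kcal/mol; the hydrogen member's barrier less the 4-fluorophenyl member's makes a gap of +1.8 kcal/mol before the change and of +1.9 kcal/mol after, a move of 0.1 kcal/mol. Across 387 counted pairs of 306 reactions in this class, the same change of level moves a barrier by 0.9 kcal/mol in the median and a pair's gap by 0.4 kcal/mol, sizes without sign; eight of ten gaps move by 1.0 kcal/mol or less; among the 253 pairs with a called gap at B3LYP/def2-SVP the order is the same at B3LYP-D3(BJ)/def2-SVP for 236, the other way round for none and too close to call for 17; this pair is one of those counted. Turning to a further pair of the class, take the gap at B3LYP/def2-SVP as the estimate of the gap at B3LYP-D3(BJ)/def2-SVP, usually to within 1.0 kcal/mol; a single barrier is another matter: its median move, 0.9 kcal/mol, is at least twice the gap's, 0.4 kcal/mol; none of these numbers says how accurate either level is. This pair's gap moves by 0.1 kcal/mol, within the 1.0 kcal/mol that eight of ten keep; and the order stands: the lower barrier is the 4-fluorophenyl member's at B3LYP/def2-SVP and at B3LYP-D3(BJ)/def2-SVP.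

How often such an estimate holds was counted on some computed cases of the class; for further cases it may hold less often.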